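`COC(=O)[C:4]([C:3](C(=O)N(C)C)=[CH2:8])=[N+:5]=[N-:2]`

The bond to be made is C8-N2, and the drawing marks none as broken: `COC(=O)[C:4]([C:3](C(=O)N(C)C)=[CH2:8])=[N+:5]=[N-:2]>>COC(=O)[C:4]1=[C:3](C(=O)N(C)C)[CH2:8][N:2]=[N:5]1`. The step drawn here, read from left to right, is a 1,5-electrocyclisation of a vinyldiazo compound to a 3H-pyrazole. In the reactant, C4 is the diazo carbon: it carries the methyl ester group, is joined to C3 by a single bond and to N5 by a double bond, and N5 is in turn doubly bonded to the terminal nitrogen N2. N5 bears the formal positive charge and N2 the formal negative charge. C3 carries the dimethylamide group and is doubly bonded to C8, a methylene carbon with two hydrogens. The new C8-N2 bond joins the two ends of this chain, the methylene carbon and the terminal nitrogen. C8-C3 drops to a single bond, and C3-C4 rises to a double bond. The product is a five-membered ring without formal charges, running C4, C3, C8, N2, N5 and back to C4. In it N2 and N5 are doubly bonded, N5 is singly bonded to C4, and C8 is the saturated ring carbon. A barrier is counted from the reactant at its lowest located minimum; nothing was optimised in a solvent model: the gas-phase geometries are kept, and the energy in such a model is computed on them as they are; one level serves throughout, B3LYP-D3(BJ)/def2-SVP, and the energies are electronic. The barrier of this step is 24.8 kcal/mol in a conductor-like polarizable continuum model of acetonitrile, 24.5 kcal/mol in the SMD (solvation model based on density) continuum model of acetonitrile; the shift with the change of model is -0.3 kcal/mol. Taking the 97 counted steps of the class together, eight of ten shifts lie from -0.7 kcal/mol to -0.3 kcal/mol, around a median of -0.6 kcal/mol; this step is one of the counted; it lies at the upper edge of that span. Should a further step of the class come up, to get the barrier in the SMD model of acetonitrile, take 0.6 kcal/mol off the one in the conductor-like model of acetonitrile, plus or minus 0.3 kcal/mol (so far does the span reach from its median); the margin is as wide as the shift scatters in the class and says nothing of a model's accuracy. With this step's own numbers the rule reads 24.8 kcal/mol less 0.6 kcal/mol, or 24.2 kcal/mol; the barrier computed in the SMD model of acetonitrile is 24.5 kcal/mol, and that leaves 0.3 kcal/mol, inside the margin; with nothing taken off the gap would be the same, 0.3 kcal/mol.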